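How high is the barrier for the step `c1(-c2ccccc2)[c:5]c(OC[CH:4]=[CH2:6])c(C(Nc2cc(C(F)(F)F)cc(c2)C(F)(F)F)=O)cc1Br>>c1(-c2ccccc2)[c:5]2[CH2:6][CH:4]COc2c(C(Nc2cc(cc(C(F)(F)F)c2)C(F)(F)F)=O)cc1Br`, and what does its transition state look like?

Begin with what the drawing shows. C5 is the ring carbon drawn as the radical centre. One of its ring neighbours carries the phenyl group, and the other carries the oxygen of the allyl chain. That oxygen is joined to a methylene group, which is joined to C4, and C6 is the terminal carbon of the double bond. The new bond is C6-C5, and C6-C4 becomes a single bond.

In kind, the step is an attack of an aryl radical on an allyl group that closes a six-membered ring.

From these structures the forecaster reasoned that an aryl radical is very reactive, with a localized in-plane orbital. Trading a pi bond for a carbon-carbon sigma bond should release much energy, so the transition state should be early, with a long forming bond. Attack at an unsubstituted terminal carbon should be easy. The forecaster thought the short tether would make the approach harder. It reasoned that giving up the rotational freedom of the allyl chain would add to the free energy barrier.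

Now look at the saddle point. The computed structure shows C6-C5 at 2.33 Å at the saddle and a C6-C4 distance of 1.34 Å in the transition structure. Beside these stand a C6-C4 distance of 1.32 Å at the path's reactant end, a C6-C4 distance of 1.48 Å in the path's last minimum and a C6-C5 distance of 1.51 Å at the product end of the path.

The blind guess of 2.32 Å for C6-C5 in the transition structure was 0.01 Å too short.

Next come the energies: numbers mean gas-phase free energy (Grimme's treatment of low modes, 1 atm and 298 K), measured from the reactant-side minimum. Both energies and geometries stem from OrbMol v2, which is a neural network potential.

For this closure, the calculation arrives at a barrier of 6.6 kcal/mol. The path started from a single starting conformer.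

The blind forecast of 8.5 kcal/mol for the barrier ended up 1.9 kcal/mol too high.

The product side comes with a -37.6 kcal/mol reaction energy, between the two end minima. The potential imitates ωB97M-V with def2-TZVPD.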